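Which bond forms here and which breaks? I draw the step: `[Pd+:5](<-[OH:1][B-:6]1(OCCO1)[c:3]1ccc(F)cc1)(<-[P:2](C)(C)C)[c:4]1c(-c2nc(Nc3ccc(cn3)N3CCN(CC3)C)ncc2)c(C(C)C)n[nH]1>>[Pd:5](<-[OH:1][B:6]1OCCO1)([c:3]1ccc(cc1)F)(<-[P:2](C)(C)C)[c:4]1c(-c2ccnc(n2)Nc2ccc(cn2)N2CCN(C)CC2)c(C(C)C)n[nH]1`. Pd5-C3 forms and C3-B6 breaks. Those two bonds frame everything else I read. The step is the transmetalation of an aryl boronate to palladium. All my numbers have one origin. A neural network potential named OrbMol v2 gave the energies and geometries.

I read the metal first. Pd5 carries trimethylphosphine through P2. Pd5 also holds C4 of a pyrazole ring. That ring carries an isopropyl group and a pyrimidine, and the pyrimidine leads through an amino link to a pyridine with a methylpiperazine. O1 is a hydroxyl oxygen on Pd5 and on B6. Now boron. B6 holds O1, C3 of a fluorophenyl ring, and both oxygens of a five-membered glycol ring. The drawing leaves it out, but C3 bridges B6 and Pd5 from the start. With O1, that closes a four-membered ring of Pd5, O1, B6 and C3.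

The forecaster saw a cationic palladium centre holding the electron-rich pyrazolyl carbon C4, the small strong donor P2 and the hydroxyl oxygen O1, with C3 already leaning on Pd5, and judged the four-membered core to be pre-assembled. The step looked like a slide of C3 from boron to palladium, with little reorganising left to do. The borate aryl bond seemed long and polarised, the fluorine seemed to take only slightly from its nucleophilicity, and the glycol oxygens promised to support the emerging planar boron by donation. The forecaster therefore expected a modest barrier, paid mainly for stretching C3-B6 and for placing C3 opposite the strongly donating P2. At the transition state C3 was pictured as almost bonded to Pd5 yet still bridged, with C3-B6 only partly stretched. The end looked clearly downhill, as the charge separation vanished in the gas phase, a strong palladium aryl bond formed and boron turned planar, with the weak donor O1 left opposite C4 as the only real cost.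

Now I open the calculation. The potential was fitted to ωB97M-V in def2-TZVPD. I place the atoms first. Around Pd5, C3 faces P2 and O1 faces C4 at the top of the barrier. Next I follow the forming bond. Pd5-C3 stands at 2.14 Å at the top of the barrier, against 2.31 Å in the starting form and 2.04 Å in the final form. For the forming bond at the saddle point the forecast stood at 2.20 Å, 0.06 Å too long. Then I follow the breaking bond. In the starting form C3-B6 is 1.64 Å, at the top of the barrier 2.01 Å. The guess of 1.85 Å for the breaking bond at the transition state ended up 0.16 Å too short. I check the four-membered ring. At the top of the barrier the angle C3-Pd5-O1 comes to 81°; it is 70° in the starting form and 90° in the final form. At the top of the barrier B6-O1 is 1.46 Å; it is 1.56 Å in the starting form and 1.39 Å in the final form. I finish with the two ligands on the metal. Pd5-P2 is 2.23 Å in the starting form, 2.29 Å at the top of the barrier and 2.36 Å in the final form. Pd5-C4 keeps the value 1.96 Å from start to end.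

I turn to the energies. Numbers mean gas-phase electronic energy, counted from the starting minimum, except where stated. I find a barrier of 10.8 kcal/mol in electronic energy. One initial conformer stands behind the barrier. The forecast of 10.0 kcal/mol for the barrier in electronic energy lay 0.8 kcal/mol too low. The thermal correction gives a barrier of 9.8 kcal/mol in free energy at 298 K, Grimme's treatment of low modes. I also count a barrier of 12.4 kcal/mol in electronic energy for the way back. Now the two ends. The second minimum sits 1.6 kcal/mol below the first in electronic energy. The free energy of the step at 298 K comes to -2.2 kcal/mol. For the end minus the start in electronic energy the guess was -15.0 kcal/mol, 13.4 kcal/mol too low. My view stops at this one step. The earlier and later steps of the cycle were left out.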